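Seeing `[BH3-:9][NH3+:4].C/[N:1]=[CH:6]/C1CCC1>>[BH2:9][NH2:4].C[NH:1][CH2:6]C1CCC1`, one thinks at once of two hydrogens crossing from one molecule to the other. The step drawn here, read from left to right, is a transfer of two hydrogens from an amine borane to an imine. Partner A is `[BH3-:9][NH3+:4]`, which bears H4, N4, H9 and B9, and partner B is `C/[N:1]=[CH:6]/C1CCC1`, which bears N1 and C6.

The drawing shows what has to happen. H4 leaves N4 and lands on N1, while H9 leaves B9 and lands on C6. So H4-N4 and B9-H9 break, H4-N1 and H9-C6 form, and C6-N1 drops to a single bond. The methyl group stays on N1, the four-membered ring stays on C6, and B9 and N4 remain joined in the product as drawn.

The forecaster reasoned that H9 should travel as a hydride and H4 as a proton. It judged that the methyl group and the cyclobutyl group would do little to activate the imine. The forecaster concluded that the barrier should be that of a plain imine meeting an uncatalysed amine borane. For the shape of the saddle point, the forecaster expected the hydrogen bound for C6 to run ahead of the one bound for N1. It reasoned that the bond from boron to H9 would be weak and easy to stretch, and that C6 would be the more demanding acceptor. The forecaster pictured B9-H9 as clearly stretched at the saddle point. It expected H4 to stay back, with H4-N1 still long. The forecaster assumed that a step releasing energy would pull the saddle point toward the reactants. It concluded that the transition state would be central all the same.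

Now to the calculation, where the path has a single stage. Take the nitrogen side of the traffic. The reactant end of the path has H4-N4 at 1.05 Å at the reactant end of the path, and the saddle point has H4-N4 at 1.29 Å at the transition state. On the receiving nitrogen, the path ends with H4-N1 at 1.02 Å at the product end of the path, and the saddle point has H4-N1 at 1.29 Å at the transition state. The forecast of 1.50 Å for H4-N1 came out 0.21 Å too long.

The boron side comes next. The optimised structures give B9-H9 at 1.23 Å at the reactant end of the path, and the saddle point has B9-H9 at 1.33 Å at the transition state. The forecast of 1.40 Å for B9-H9 came out 0.07 Å too long, which counts as a hit. At the carbon, the path ends with H9-C6 at 1.12 Å at the product end of the path, and the saddle point has H9-C6 at 1.62 Å at the transition state.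

Now for the height of the climb. The level is ωB97M-V/def2-TZVP//B3LYP-D3(BJ)/def2-SVP in the gas phase and the energies are given in electronic energy, unless something else is named; a barrier is counted from the separated molecules. The whole step comes with a -27.3 kcal/mol reaction energy in electronic energy between the separate, relaxed molecules of the two sides at ωB97M-V/def2-TZVP//B3LYP-D3(BJ)/def2-SVP in the gas phase. Of the two pairings of frontier orbitals, the gap from the HOMO of partner A to the LUMO of partner B at B3LYP-D3(BJ)/def2-SVP, 7.3 eV, is larger than the gap from the HOMO of partner B to the LUMO of partner A at B3LYP-D3(BJ)/def2-SVP, 6.8 eV. The price of reaching the saddle point starts with 31.2 kcal/mol of electronic energy to distort partner A into its transition-state shape at B3LYP-D3(BJ)/def2-SVP in the gas phase. Beside it stands 9.1 kcal/mol of electronic energy to distort partner B into its transition-state shape at B3LYP-D3(BJ)/def2-SVP in the gas phase. Against these stands an electronic interaction energy of -35.6 kcal/mol between the two distorted partners at the transition state at B3LYP-D3(BJ)/def2-SVP in the gas phase. One figure for the climb is a barrier of 4.6 kcal/mol in electronic energy above the separated molecules at B3LYP-D3(BJ)/def2-SVP in the gas phase. The figure to go by is a barrier of 11.4 kcal/mol in electronic energy above the separated molecules at ωB97M-V/def2-TZVP//B3LYP-D3(BJ)/def2-SVP in the gas phase. The blind forecast of 22.0 kcal/mol for the barrier in electronic energy above the separated molecules at ωB97M-V/def2-TZVP//B3LYP-D3(BJ)/def2-SVP in the gas phase came out 10.6 kcal/mol too high.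

That leaves the look of the saddle point. Bond orders are Wiberg bond orders in the IAO basis and charges are IAO charges, at B3LYP-D3(BJ)/def2-SVP. Around H4, the transition state has H4-N1 with a bond order of 0.44 at the transition state and H4-N4 with a bond order of 0.46. H4-N1 stands at 42% of its change in bond order, and H4-N4 stands at 42% of its change in bond order. Around H9, the transition state has H9-C6 with a bond order of 0.26 and B9-H9 with a bond order of 0.66. H9-C6 stands at 28% of its change in bond order, and B9-H9 stands at 32% of its change in bond order. The forecast that the hydrogen bound for C6 would run ahead does not hold: by bond order, the one bound for N1 is further along. For the two bonds between the ring of six atoms' heavy members, the transition state has C6-N1 with a bond order of 1.50 and B9-N4 with a bond order of 0.93. On boron, the reactant end of the path has a charge of -0.35 e on B9 at the reactant end of the path, and the transition state has a charge of -0.25 e on B9 at the transition state. On the receiving nitrogen, the reactant end of the path has a charge of -0.26 e on N1 at the reactant end of the path, and the transition state has a charge of -0.33 e on N1 at the transition state. Counted over each whole molecule, the saddle point has a net charge of -0.02 e on partner A at the transition state and a net charge of 0.02 e on partner B at the transition state. On average the four forming and breaking bonds stand at 36% of their change in bond order at the transition state. The blind forecast that the transition state would be central does not hold: the saddle point is early.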